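A bond forms and a bond breaks at the palladium centre in this step. `[Pd+:2]<-1(<-[n:1]2ccccc2-c2cccc[n:6]21)[CH2:3][CH2:5]c1ccc(-c2cc(ncc2)C(=O)Nc2occn2)cc1F>>[PdH+:2]<-1<-2(<-[CH2:3]=[CH:5]2c2ccc(-c3cc(ncc3)C(=O)Nc3ncco3)cc2F)<-[n:6]2c(cccc2)-c2cccc[n:1]21` In the drawing Pd2-H5 forms while C5-H5 breaks; C5 joins Pd2 as part of the bound alkene. What happens here is a beta-hydride elimination at cationic palladium. In the starting complex Pd2 holds bipyridine. C5 carries an aryl ring with a fluorine beside the attachment point and, para to that point, a pyridine ring whose amide ends in an oxazole. OrbMol v2 (a neural network potential) supplied geometries and energies. It is not drawn, but at the start H5 and C5 are already held by Pd2, an agostic contact.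

The forecaster had the drawing, the kind of step and a note on the starting form, and no number. It reasoned that the start already lay far along the path, with C5-H5 stretched and the metal near that hydrogen, which made the step mostly a short hydrogen transfer and not a true bond-breaking event. An electron-poor cation with its open site already filled was taken to allow this motion cheaply. The rigid bipyridine appeared to be a modest donor that fixed a square-plane geometry, and a hydride ending opposite a nitrogen seemed tolerable, leaving the product without a serious penalty. The aryl group on C5 was judged the main influence, its conjugation with the developing double bond helping the styrene-like product and easing the saddle, while the ortho fluorine slightly weakened alkene donation and the remote pyridyl amide stayed a spectator. A strong carbon-metal sigma bond and an agostic contact were being traded for a hydride and a side-on alkene, and the forecaster therefore placed the product a little above the start and pictured a fairly late saddle, with Pd2-H5 almost formed and C5-H5 well stretched.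

The account of the calculation opens with the hydrogen in transit. C5-H5 goes from 1.24 Å before the step to 1.72 Å at the saddle point, and the guess for C5-H5 at the saddle, 1.50 Å, came out 0.22 Å too short. At the saddle point Pd2-H5 is 1.54 Å, after the step 1.51 Å, and the guess of 1.56 Å for Pd2-H5 at the transition state ended up 0.02 Å too long. The remaining contacts complete the geometry. Pd2-C5 is 2.27 Å before the step and 2.26 Å at the saddle point. Pd2-C3 is 2.09 Å at the saddle point, against 1.99 Å before the step and 2.19 Å after the step. C3-C5 is 1.48 Å before the step, 1.40 Å in the transition structure and 1.37 Å after the step. Pd2-N1 passes from 2.07 Å through 2.14 Å at the saddle to 2.18 Å, and Pd2-N6 moves from 2.14 Å before the step to 2.10 Å at the transition state and to 2.07 Å after the step. On Pd2, C3 lies opposite N6 at the start and the former H5 opposite N1 at the end, and no rearranged form was examined.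

The energies come next. OrbMol v2 imitates ωB97M-V/def2-TZVPD; a small network trained at that level on like steps corrected the electronic energies. The whole carries one positive charge overall, and the counterion was left out. The scale is gas-phase electronic energy, from the starting form. The calculation locates a saddle point 3.4 kcal/mol above the start. One initial conformer stands behind the barrier. For the barrier the guess stood at 5.0 kcal/mol, 1.6 kcal/mol too high. The step ends 1.8 kcal/mol above its start, and the guess of 3.0 kcal/mol for the end minus the start was 1.2 kcal/mol too high. Remarks on the reach of these energies follow. One barrier of the step, forward or back, lies near the method's error. Zero-point energy is missing from the electronic energies, while a hydrogen moves in this step. This is one step of the cycle, from a complex taken as formed.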